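The 4-fluorophenyl member: `C=C/[CH:6]=[CH:3]\[CH:7]=[CH:9]/[CH2:1]c1ccc(F)cc1>>C=C[CH2:6]/[CH:3]=[CH:7]\[CH:9]=[CH:1]\c1ccc(F)cc1`. The carbamoyl member: `C=C/[CH:6]=[CH:3]\[CH:7]=[CH:9]/[CH2:1]C(N)=O>>C=C[CH2:6]/[CH:3]=[CH:7]\[CH:9]=[CH:1]\C(N)=O`.

The two reactions shown share their class: either one, taken from left to right as drawn, is a [1,5]-sigmatropic hydrogen shift.

Both reactions are built on one open chain of seven carbon atoms: a vinyl end is attached to C6, and C3, C7 and C9 link C6 to C1. On the left-hand side of each reaction stands the triene, with C1 a saturated carbon that carries H1. On the right-hand side stands its isomer, in which the former H1 sits on C6 and C1 is a doubly bonded carbon. The right-hand side has the new bond H1-C6, and the bond H1-C1 is lost. C1-C9 and C7-C3 each rise to a double bond, while C9-C7 and C3-C6 each drop to a single bond. The one group that is changed stands on C1: the 4-fluorophenyl member carries a 4-fluorophenyl group there, the carbamoyl member a carbamoyl group. On both sides of both reactions that group is bonded directly to C1, an atom whose bonds change. In the carbamoyl member the atom joined to C1 is the carbonyl carbon; in the 4-fluorophenyl member it is a ring carbon, and the fluorine lies further off, on the ring carbon opposite.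

The reaction energies compared come from the single level B3LYP-D3(BJ)/def2-SVP, for the gas phase; lower means more negative or less positive, and a lower member is named only where the two differ by more than 1.0 kcal/mol; the structures of reactants and products were optimised once, at B3LYP-D3(BJ)/def2-SVP, and their harmonic frequencies come from that level too; right-hand side less left-hand side, taken between the reactant and the product, each at its lowest located minimum: that is either member's reaction energy; in the free energies the temperature is 298.15 K and each molecule is an ideal gas at 1 atm. The reaction energies in electronic energy are 0.8 kcal/mol (the 4-fluorophenyl member) and 3.3 kcal/mol (the carbamoyl member), so that the 4-fluorophenyl member lies 2.5 kcal/mol lower. In free energy the reaction energy of the 4-fluorophenyl member is 0.4 kcal/mol and that of the carbamoyl member 2.7 kcal/mol: a difference of 2.3 kcal/mol, and the 4-fluorophenyl member lies lower. Run the carbamoyl member's reaction forwards and the 4-fluorophenyl member's backwards, on paper: the energy of that exchange is the carbamoyl member's reaction energy less the 4-fluorophenyl member's. Between electronic energy and free energy the shifts in reaction energy are -0.4 kcal/mol for the 4-fluorophenyl member, -0.6 kcal/mol for the carbamoyl member: the difference goes from +2.5 kcal/mol to +2.3 kcal/mol, a change of 0.2 kcal/mol. From 105 reactions of this class 146 pairs were formed and counted: the median sizes are 0.4 kcal/mol for the shift of a reaction energy and 0.4 kcal/mol for the change of a difference; in eight pairs out of ten the change stays at 0.8 kcal/mol or less; 81 pairs can be ranked in electronic energy, and in free energy the ranking is unchanged in 66, reversed in none and lost, as too close, in 15; that count includes this pair. For a pair of the class that was not counted, the difference in electronic energy is kept as the estimate in free energy, with 0.8 kcal/mol either way covering eight cases out of ten; the lower member stays the lower in 66 of 81 pairs that can be ranked; for a single reaction energy the median shift, 0.4 kcal/mol, is not above the 0.4 kcal/mol by which a difference changes; what is measured is the change of the kind of energy, not the error of the harmonic treatment. The rule, applied to this pair, misses by 0.2 kcal/mol, within the 0.8 kcal/mol allowed; and the 4-fluorophenyl member keeps the lower reaction energy from electronic energy to free energy.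

How often such an estimate holds was counted on some computed cases of the class; for further cases it may hold less often.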